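The reacting atoms and the groups beside them can be read from the step as drawn: `COC(=O)[C:9]1=[CH:11][C@H:1]2[O:7][C:4](=O)[C@@H:10]1[C:5](C)=[C:8]2OC>>COC(=O)[c:9]1[cH:11][cH:1][c:8](OC)[c:5](C)[cH:10]1.O=[C:4]=[O:7]`. The step drawn here, read from left to right, is a retro-Diels-Alder loss of carbon dioxide from the bicyclic adduct of a 2-pyrone and an alkyne. In the adduct, the six carbons C1, C11, C9, C10, C5 and C8 make up a ring with two carbon-carbon double bonds, C9-C11 and C5-C8. O7 and C4 form a two-atom bridge between C1 and C10, and C4 also bears a carbonyl oxygen, which makes the bridge a cyclic ester link. C1 carries one hydrogen and stands next to C8, which bears a methoxy group, and next to C11, which bears a hydrogen. C10 carries one hydrogen and stands next to C5, which bears a methyl group, and next to C9, which bears a methyl ester group. C1 and C10 are the two stereocentres of the adduct, and the product side has none. Two bonds break: C10-C4 and C1-O7. No pair of atoms that is unbonded in the adduct is bonded on the product side. C4 and O7 end up in carbon dioxide, where O7-C4 rises to a double bond beside the carbonyl bond of C4. The six ring carbons of the adduct end up in a benzene ring, the core of the second product. C10-C9, C10-C5, C11-C1 and C1-C8, drawn single in the adduct, gain double-bond character in that ring, and C9-C11 and C5-C8, drawn double in the adduct, are ring bonds of the benzene ring. One set of geometries, optimised at B3LYP-D3(BJ)/def2-SVP, serves both levels; electronic energies in the gas phase are used throughout; by reaction energy is meant the difference between the separate, relaxed molecules of the two sides. For this step the calculation gives a reaction energy of -50.8 kcal/mol at M06-2X/def2-TZVP and of -47.6 kcal/mol at ωB97M-V/def2-TZVP, a shift of +3.2 kcal/mol. Within the class, over 367 counted steps, the median shift is +2.7 kcal/mol, with eight of ten between +2.4 kcal/mol and +3.2 kcal/mol; among those counted, this step lies at the upper end of that span. On a further step of the class, add 2.7 kcal/mol to the value at M06-2X/def2-TZVP, and the result estimates its reaction energy at ωB97M-V/def2-TZVP, allowing 0.5 kcal/mol (how far the span above reaches from its median); it is the shift's spread that the margin measures: how near either level comes to the true value is another matter. For this step the rule yields -50.8 kcal/mol plus 2.7 kcal/mol, that is -48.1 kcal/mol; the calculation at ωB97M-V/def2-TZVP has -47.6 kcal/mol, a gap of 0.5 kcal/mol, inside the margin.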